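Two ketenes, `O=[C:6]=[CH:3]Cl` and `O=[C:6]=[CH:3]F`, each meet the same aldehyde, `[O:8]=[CH:4]c1cc(F)cc(F)c1`. In each ketene, C6 carries the oxygen and is double-bonded to C3, and C3 carries one hydrogen and one halogen. In the aldehyde, C4 carries one hydrogen and the ring with its two fluorines, and it is double-bonded to O8. The chloro member has chlorine on C3 and the fluoro member has fluorine there; nothing else differs. The varied group stands directly on an atom that gains a bond: C3-C4 forms, and so does C6-O8. The drawn product, `O=C1O[C@H](c2cc(F)cc(F)c2)[C@H]1Cl`, has a ring of four atoms.

What should the halogen on C3 do? The forecaster pictured O8 attacking C6 and negative charge gathering on the ketene fragment, with much of it at C3. It reasoned that C3 would close on C4 only afterwards. The forecaster argued that a fluorine on such a carbon would repel the charge with its lone pairs. Chlorine should stabilise that same charge, since it was expected to accept density from the neighbouring centre. The forecaster concluded that the chloro member would have the lower barrier, and it expected a gap of definite size.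

Unless something else is named, an energy here is an electronic energy at ωB97M-V/def2-TZVP on geometries from B3LYP-D3(BJ)/def2-SVP in the gas phase, and a barrier is counted from the separated molecules. On the order of the two barriers, the blind forecast that the chloro member would have the lower barrier does not hold: the barrier in electronic energy above the separated molecules at ωB97M-V/def2-TZVP//B3LYP-D3(BJ)/def2-SVP in the gas phase for the fluoro member, 11.3 kcal/mol, is lower than that for the chloro member, 16.6 kcal/mol. On the size of the gap, the blind forecast of 2.0 kcal/mol for the gap by which the chloro member would lie below the other, both barriers taken in electronic energy above the separated molecules at ωB97M-V/def2-TZVP//B3LYP-D3(BJ)/def2-SVP in the gas phase, came out 7.3 kcal/mol too large. In the calculation, the barrier in electronic energy above the separated molecules at ωB97M-V/def2-TZVP//B3LYP-D3(BJ)/def2-SVP in the gas phase of the chloro member lies 5.3 kcal/mol above that of the fluoro member. For the same two transition states, the barrier in electronic energy above the separated molecules at B3LYP-D3(BJ)/def2-SVP in the gas phase for the chloro member, 10.0 kcal/mol, is higher than that for the fluoro member, 5.9 kcal/mol.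

What do the two transition states look like? For what comes now, bond orders are Wiberg bond orders in the IAO basis and charges are IAO charges, at B3LYP-D3(BJ)/def2-SVP. The transition state is early in both members.

The halogen stands on C3. The bond to ask about next is C3-C4. The optimised structures have 2.58 Å for C3-C4 and 1.65 Å for C6-O8 at the transition state of the chloro member, beside 2.57 Å for C3-C4 and 1.76 Å for C6-O8 at the transition state of the fluoro member. The two members are about the same in the C3-C4 distance and the charge on C4, all at the transition state.

C6 is the neighbour of C3, and O8 is the atom that bonds to it. For this second new bond, C6-O8 at the transition state of the chloro member, 1.65 Å, is shorter than that bond at the transition state of the fluoro member, 1.76 Å. Within the chloro member, C6-O8 is further along than C3-C4 at the transition state of the chloro member.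

What charge sits on the reacting atoms of the two members? At C3, the atom bearing the halogen, the charge on C3 at the transition state of the fluoro member, -0.04 e, is more positive than that at the transition state of the chloro member, -0.34 e. At its neighbour, the charge on C6 at the transition state of the fluoro member, 0.40 e, is more negative than that at the transition state of the chloro member, 0.43 e. On the aldehyde side, the charge on O8 at the transition state of the chloro member, -0.31 e, is more positive than that at the transition state of the fluoro member, -0.34 e.

Where does the step end? Both drawn products keep the halogen on C3, now a ring atom. Between the two sides, the reaction energy in electronic energy between the separate, relaxed molecules of the two sides at ωB97M-V/def2-TZVP//B3LYP-D3(BJ)/def2-SVP in the gas phase for the chloro member, -35.2 kcal/mol, is higher than that for the fluoro member, -42.1 kcal/mol.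

And the C6-O8 distance at the transition state, how does it go with the barrier?

In this pair the lower barrier in electronic energy above the separated molecules at ωB97M-V/def2-TZVP//B3LYP-D3(BJ)/def2-SVP in the gas phase goes with the longer C6-O8 distance at the transition state.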